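`OC[C@H]1C[C@@H](Oc2ccccc2Cc2ccc(O)cc2)[C@H]([OH:3])[C@@H](O)[C@@H]1O.CN(C)c1cc[n+:1]([C:7](C)=O)cc1.CC(=O)[O-:5]`

To the forecaster, the thing to look at in this drawing was the very electrophilic carbon C7. The drawing is `OC[C@H]1C[C@@H](Oc2ccccc2Cc2ccc(O)cc2)[C@H]([OH:3])[C@@H](O)[C@@H]1O.CN(C)c1cc[n+:1]([C:7](C)=O)cc1.CC(=O)[O-:5]>>C[C:7](=O)[O:3][C@@H]1[C@@H](O)[C@H](O)[C@@H](CO)C[C@H]1Oc1ccccc1Cc1ccc(O)cc1.CC(=O)[OH:5].CN(C)c1cc[n:1]cc1`. The forecaster was shown the structures, the changing bonds, the method and the questions, but no number. The change drawn is an acyl transfer from an acyl pyridinium ion to an alcohol, with a carboxylate taking the proton.

Which bonds are at stake? O3 is the hydroxyl oxygen on the ring carbon next to the one bearing the aryloxy group, and H3 is its hydrogen. C7 is the acetyl carbon, bonded to the ring nitrogen N1 of the pyridinium. O5 is an oxygen of the acetate. O3-C7 and H3-O5 form. C7-N1 and O3-H3 break.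

How high should the barrier be? The forecaster reasoned that the acetate should be a powerful base in the gas phase. It judged the acceptor to be very reactive. The forecaster thought that the groups flanking O3 should make reaching C7 cost some reorganisation. Because of the strong base and the reactive acceptor, the forecaster expected the barrier to stay low.

How far should the two breaking bonds stretch at the transition state? The forecaster expected C7-N1 to be strongly stretched, because pyridine should be an excellent leaving group. It reasoned that a tetrahedral adduct would hardly persist. The forecaster thought that the dimethylamino group should strengthen that bond somewhat. For O3-H3, the forecaster reasoned that the alcohol should become nucleophilic enough only as it loses H3. It expected H3 to stand near the centre between O3 and O5, slightly closer to O3.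

Now the calculation.

The source of coordinates and energies is a neural network potential, OrbMol v2. The potential was trained to match ωB97M-V with def2-TZVPD. A small network trained on related steps at the potential's target DFT level corrected the electronic energies. Energies are gas-phase electronic energy, measured from the path's first minimum; at the reactant end the molecules lie together as a single complex.

How high does the barrier lie? The computation yields a 14.9 kcal/mol barrier. The blind guess of 11.0 kcal/mol for the barrier proved 3.9 kcal/mol too low. For the step as a whole there is a -13.1 kcal/mol reaction energy, between the path's two minima, with the products still together as one complex. The barrier starts from a single conformer and arrangement of the partners, and a lower one is not ruled out.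

Next comes the geometry of the transition state. Wiberg bond orders were computed with GFN2-xTB.

How far has the new bond at O3 come? The optimised structure has an O3-C7 length of 1.89 Å in the transition structure and a bond order of 0.38 for O3-C7. Set against that stands O3-C7 measuring 1.33 Å in the path's last minimum.

What of the bond to the leaving nitrogen? The saddle point carries a bond order of 0.85 for C7-N1. Here the computed geometries have C7-N1 measuring 1.46 Å at the start of the path next to C7-N1 measuring 1.52 Å at the saddle point. The guess of 1.95 Å for C7-N1 proved 0.43 Å too long.

Where does the proton stand? On the acetate side the saddle point has H3-O5 measuring 1.23 Å in the transition structure and a bond order of 0.41 for H3-O5. Set beside these is H3-O5 measuring 1.00 Å at the product end of the path. The alcohol side carries a bond order of 0.42 for O3-H3 in the transition structure. The same bond shows O3-H3 measuring 1.00 Å at the reactant end and O3-H3 measuring 1.19 Å in the transition state. The forecast of 1.20 Å for O3-H3 ended up 0.01 Å too long. Zero-point energy is not part of the electronic energies, while a hydrogen moves in this step. Not drawn is a hydrogen bond at the end, from the former H3 to N1. A hydrogen bond that is not drawn joins a hydroxyl hydrogen that stays on its atom to a carbonyl oxygen at the saddle point and at the end. The path ends with the pyridine off the carbon, and a shallow adduct in between cannot be ruled out at the reference level.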